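Two bonds to make and two to break: which ones, in `O=C(C(F)(F)F)[C:11]1=[CH:1][CH:2]=[CH:7][CH2:13][CH2:10]1.[CH2:3]=[CH2:4]>>O=C(C(F)(F)F)[c:11]1[cH:1][cH:2][cH:7][cH:13][cH:10]1.[CH3:3][CH3:4]`? As drawn, from left to right, this step is a transfer of two hydrogens from a dihydroarene to an alkene, drawn as one step. You make H13-C3 and H10-C4, and you break H13-C13 and C10-H10. Where do these atoms sit? Take the molecule on the left, `O=C([C:11]1=[CH:1][CH:2]=[CH:7][CH2:13][CH2:10]1)C(F)(F)F`, a six-membered carbon ring, and walk round it from C11 through C1, C2, C7, C13 and C10 back to C11. As drawn, the ring has two double bonds, C11-C1 and C2-C7, joined through the single bond C1-C2. C13 and C10 are neighbouring methylene carbons; C13 is bonded to C7, and C10 to C11. Each carries two hydrogens, and the step removes one from each: H13 from C13 and H10 from C10. What else stands at the reacting atoms? C11 carries the trifluoroacetyl group, a ketone carbonyl with a trifluoromethyl group on it, and C1, C2 and C7 each carry one hydrogen. The other molecule, `[CH2:3]=[CH2:4]`, is ethene: C3 and C4 are its two methylene ends, joined by a double bond. H13 ends up on C3 and the former H10 on C4, and C3-C4 drops to a single bond, which gives ethane, `CC`. On the ring side, C13-C10, C13-C7, C10-C11 and C1-C2, all drawn single, and C11-C1 and C2-C7, drawn double, are now the six bonds of a benzene ring, `O=C([c:11]1[cH:1][cH:2][cH:7][cH:13][cH:10]1)C(F)(F)F`, with the trifluoroacetyl group on C11 and one hydrogen on each of the other five carbons. Geometries from B3LYP-D3(BJ)/def2-SVP; on them electronic energies in the gas phase, barriers from the separated molecules. This step's barrier is 22.1 kcal/mol at B3LYP-D3(BJ)/def2-SVP and 26.2 kcal/mol at B3LYP-D3(BJ)/def2-TZVP: it moves by +4.1 kcal/mol. Eight of ten of the 33 steps of its class computed alike show a move between +3.4 kcal/mol and +4.9 kcal/mol, with a median of +4.1 kcal/mol: this step lies inside that span. For a next step of this class computed alike: add the class's median to the barrier at B3LYP-D3(BJ)/def2-SVP and allow for 0.8 kcal/mol: in eight of ten or more of these steps the sum lay that near the barrier at B3LYP-D3(BJ)/def2-TZVP. For this step too the sum came within the allowance: 26.2 kcal/mol, 0.0 kcal/mol from its barrier at B3LYP-D3(BJ)/def2-TZVP; with nothing added the two barriers lie 4.1 kcal/mol apart; this step is itself among the 33 steps counted. With the geometries unchanged, a better level, ωB97M-V/def2-TZVP, gives this step a barrier of 33.3 kcal/mol.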